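Which bonds change, and between which atoms, when the molecule below splits into two, and how high is the barrier of that step? The reactant `C=C[CH2:9][CH2:7][O:1][C:3](SC)=[S:5]` is an open chain. C9 is a methylene carbon: it bears a vinyl group, the hydrogen H9 and a second hydrogen, and it is joined to C7. C7 is a second methylene carbon, and it bears O1. O1 links C7 to C3. Besides O1, C3 bears a methylthio group and, by a double bond, the terminal sulfur S5. C9 stands one carbon away from O1 on one side, and S5 stands one carbon away from O1 on the other. The step as drawn is `C=C[CH2:9][CH2:7][O:1][C:3](SC)=[S:5]>>C=C[CH:9]=[CH2:7].CS[C:3](=[O:1])[SH:5]`. As drawn, from left to right, this step is a Chugaev elimination.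

The reacting atoms are H9, C9, C7, O1, C3 and S5. No bond within the vinyl group or the methylthio group changes, and no atom carries a formal charge on either side. One bond forms, H9-S5, and two bonds break, H9-C9 and C7-O1. In the same step C9-C7 rises to a double bond, O1-C3 rises to a double bond, and C3-S5 drops to a single bond. At the saddle point the reacting atoms form a ring of six atoms, running from H9 through C9, C7, O1 and C3 to S5 and back to H9. C7-O1 is the one bond that joins the hydrocarbon part of the reactant to its sulfur-bearing part, and one molecule gives two. The diene `C=C[CH:9]=[CH2:7]` has its new double bond beside the vinyl group, with C7 now a terminal methylene carbon. In `CS[C:3](=[O:1])[SH:5]`, C3 now bears O1 as a carbonyl oxygen, and S5 now bears the former H9.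

Counted from the reactant at its lowest located minimum; in this class one molecule passes through the saddle point; all at B3LYP-D3(BJ)/def2-SVP, geometries and harmonic frequencies too, as an ideal gas at 298.15 K and 1 atm. Added here are the changes in zero-point energy and thermal enthalpy and the entropy term, which is minus the temperature times the change in entropy. In electronic energy 38.3 kcal/mol, in free energy 33.4 kcal/mol: this reaction's correction comes to -4.9 kcal/mol. The entropy term alone comes to -0.2 kcal/mol: a single molecule keeps its translation and nearly all its rotation on the way to the saddle point. Four in five of 109 counted reactions of the class show a correction from -5.9 kcal/mol to -3.2 kcal/mol, median -4.8 kcal/mol; here it lies inside that range. What to try on a further reaction of the class: take off 4.8 kcal/mol, allow a margin of 1.6 kcal/mol; at least four cases in five stayed inside that. Here: 33.5 kcal/mol with the median correction, 33.4 kcal/mol by the calculation: 0.1 kcal/mol apart, inside the margin.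

How often such an estimate holds was counted on some computed cases of the class; for further cases it may hold less often.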